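Two bonds have to be made in `c1ccc(C[C:8]#[CH:9])nc1.C[S:3][OH:5]>>C[S@@:3](/[CH:9]=[CH:8]/Cc1ccccn1)=[O:5]`, C8-H5 and C9-S3, and one has to be broken, O5-H5. Read the drawing from left to right. On one side stands a terminal alkyne, joined through a methylene group to a pyridine ring, with C9 as the carbon at the open end and C8 as the carbon next to the methylene. On the other side stands a small sulfur compound: a methyl group on S3, then O5, then H5. C8-C9 is drawn triple on the left and double on the right. The sulfur-oxygen link is drawn single on the left and double on the right, and S3 keeps its methyl group. H5 ends up on C8, and S3 ends up on C9. The step drawn here, read from left to right, is a syn addition of a sulfenic acid to an alkyne over five centres, giving the vinyl sulfoxide.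

Before I plan anything around this step, I want to know what its barrier really means. How high is the climb? From where do I start counting it? And how far does the figure move when the same structures are priced by another method?

What follows is electronic energy at ωB97M-V/def2-TZVP on geometries from B3LYP-D3(BJ)/def2-SVP in the gas phase, with each barrier counted from the separated molecules, wherever nothing else is named. On that footing, the step costs a 16.9 kcal/mol barrier above the separated molecules, in electronic energy at ωB97M-V/def2-TZVP//B3LYP-D3(BJ)/def2-SVP in the gas phase.

That count starts with the two molecules apart. The other starting point is the complex that they form, at the reactant end of the path. Counted from there, the same saddle point carries a 25.0 kcal/mol barrier above the complex of the two partners, in electronic energy at ωB97M-V/def2-TZVP//B3LYP-D3(BJ)/def2-SVP in the gas phase.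

The two zeros can also be compared on the method that built the geometries. Counted from the complex of the two partners the barrier in electronic energy at B3LYP-D3(BJ)/def2-SVP in the gas phase is 12.4 kcal/mol higher than counted from the separated molecules. One caution: in a basis of this size each partner borrows the other's basis functions once the two are close, which lowers the complex and the transition state by a few kcal/mol against the separated molecules (basis-set superposition).

Now for the method itself. The structures stay fixed, and only the recipe for the energy changes. Across the whole row, with the saddle point and the minima on both sides kept as optimised at B3LYP-D3(BJ)/def2-SVP, the barrier in electronic energy above the separated molecules in the gas phase comes to 10.8 kcal/mol at B3LYP-D3(BJ)/def2-SVP, 11.3 kcal/mol at B3LYP-D3(BJ)/6-31G(d), 16.7 kcal/mol at M06-2X/6-31G(d), 17.8 kcal/mol at M06-2X/def2-TZVP and 16.9 kcal/mol at ωB97M-V/def2-TZVP.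

Each entry can then be held against the method that built the structures. With B3LYP-D3(BJ)/def2-SVP as the reference, B3LYP-D3(BJ)/6-31G(d)//B3LYP-D3(BJ)/def2-SVP moves the barrier, counted from the separated molecules, by no more than 0.5 kcal/mol, in electronic energy in the gas phase: the two values count as about the same. Next in the row, with B3LYP-D3(BJ)/def2-SVP as the reference, M06-2X/6-31G(d)//B3LYP-D3(BJ)/def2-SVP gives a barrier, counted from the separated molecules, that is 5.9 kcal/mol higher, in electronic energy in the gas phase. Then comes the last comparison: with B3LYP-D3(BJ)/def2-SVP as the reference, M06-2X/def2-TZVP//B3LYP-D3(BJ)/def2-SVP gives a barrier, counted from the separated molecules, that is 7.0 kcal/mol higher, in electronic energy in the gas phase.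

That leaves the far end of the path, the vinyl sulfoxide. The step shows a -22.2 kcal/mol reaction energy between the minima at the two ends of the path, in electronic energy at ωB97M-V/def2-TZVP//B3LYP-D3(BJ)/def2-SVP in the gas phase. The same path carries a -12.6 kcal/mol reaction energy between the minima at the two ends of the path, in electronic energy at B3LYP-D3(BJ)/def2-SVP in the gas phase.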